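Question: follow the addition of `C1=CC1` to `C=CC(=[N+]=[N-])C(=O)OC` along its computed path and say where the top of the barrier lies, how high it is, and in what order the new bonds close.

Start at the reactant end, with all bonds as drawn. The labelled reaction is `C=C[C:6](C(=O)OC)=[N+:4]=[N-:5].C1[CH:2]=[CH:1]1>>C=C[C@:6]1(C(=O)OC)[N:4]=[N:5][C@@H:1]2C[C@H:2]12`. In `C=C[C:6](C(=O)OC)=[N+:4]=[N-:5]` the carbon C6 carries a vinyl group and a methyl ester group, and it is doubly bonded to N4, which bears a formal positive charge. N4 is in turn doubly bonded to the terminal N5, which bears the formal negative charge. The other molecule, `C1[CH:2]=[CH:1]1`, is a ring of three carbons, and its double bond joins C1 and C2.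

The product `C=C[C@:6]1(C(=O)OC)[N:4]=[N:5][C@@H:1]2C[C@H:2]12` tells which bonds have to change. C6-C2 forms and N5-C1 forms. C6-N4 drops to a single bond, and C2-C1 drops to a single bond as well. In the drawn product N4 and N5 are joined by a double bond and neither bears a formal charge. The new ring of the product holds C6, N4, N5, C1 and C2, so it has five members, and it shares the C1 and C2 edge with the ring of three carbons. At the transition state the reacting atoms form a ring of five atoms, and the ester carbonyl group is s-trans to the reacting C6-N4 double bond.

Three things are open. Where on the path does the transition state lie? How high is it? Do the carbon-carbon bond and the nitrogen-carbon bond close together, or one after the other?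

Two conventions are needed to read the path. For the energies, the level is B3LYP-D3(BJ)/def2-SVP in the gas phase and the energies are given in electronic energy, unless something else is named; a barrier is counted from the complex of the two partners. For the bonds, bond orders are Wiberg bond orders in the IAO basis.

Look now at the two gaps that must close, from C6 to C2 and from N5 to C1, near the start of the stretch. 3% into the stretch of the path in which the bonds change, the electronic energy at B3LYP-D3(BJ)/def2-SVP in the gas phase stands at 7.2 kcal/mol above the complex of the two partners; C6-C2 is 2.66 Å long (bond order 0.05), N5-C1 is 2.56 Å long (0.06).

The next thing to find is the top of the energy profile. According to the calculation, the transition state lies at 35% of the stretch of the path in which the bonds change. The saddle point there stands for a barrier of 13.9 kcal/mol in electronic energy above the complex of the two partners at B3LYP-D3(BJ)/def2-SVP in the gas phase. A single-point energy on the same geometry yields a barrier of 16.6 kcal/mol in electronic energy above the complex of the two partners at ωB97M-V/def2-TZVP//B3LYP-D3(BJ)/def2-SVP in the gas phase.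

Beyond the top, keep watching the same two distances and their bond orders, and set the carbon end beside the nitrogen end. 49% into the stretch of the path in which the bonds change, the electronic energy at B3LYP-D3(BJ)/def2-SVP in the gas phase stands at 10.8 kcal/mol above the complex of the two partners; C6-C2 is 2.19 Å long (bond order 0.43), N5-C1 is 2.06 Å long (0.49).

What remains is the sequence of the two closures over the whole stretch. On that the computed bond orders are clear: along the path N5-C1 and C6-C2 change together.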